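Look first at what sits on the reacting atoms. The diene `[CH2:5]=[CH:8]/[CH:6]=[CH:3]/C(F)(F)F` carries a trifluoromethyl group on C3, while its other end, C5, is a plain methylene. In `O=C1[CH:7]=[CH:2]CO1` the double bond C2-C7 lies inside a five-membered ring; C7 is joined to the carbonyl carbon and C2 to the ring methylene next to oxygen. Which bonds must change? C5-C2 forms and C3-C7 forms, and the product is `O=C1OC[C@@H]2CC=C[C@H](C(F)(F)F)[C@H]12`. The reacting atoms make a ring of six at the endo transition state.

How high would you put the climb from the drawings alone? The forecaster reasoned that the carbonyl group makes the alkene a good acceptor. It thought that the trifluoromethyl group pulls electron density out of the diene, so the pairing should be mismatched and the barrier should lie above that of an unsubstituted diene. The forecaster expected the open C5 end to keep the barrier from going higher still. For the reaction energy, the forecaster argued that trading two pi bonds for two sigma bonds should release much energy, but that the lost conjugation of the lactone and the cis ring fusion should take some of it back.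

Now the numbers, and a convention comes with them: what follows is electronic energy at ωB97M-V/def2-TZVP on geometries from B3LYP-D3(BJ)/def2-SVP in the gas phase wherever nothing else is named, with each barrier counted from the separated molecules. The calculation gives a barrier of 22.0 kcal/mol in electronic energy above the separated molecules at ωB97M-V/def2-TZVP//B3LYP-D3(BJ)/def2-SVP in the gas phase. The blind forecast of 24.0 kcal/mol for the barrier in electronic energy above the separated molecules at ωB97M-V/def2-TZVP//B3LYP-D3(BJ)/def2-SVP in the gas phase was 2.0 kcal/mol too high, which counts as a hit. On the energy of the whole step, the blind forecast of -34.0 kcal/mol for the reaction energy in electronic energy between the separate, relaxed molecules of the two sides at ωB97M-V/def2-TZVP//B3LYP-D3(BJ)/def2-SVP in the gas phase was 5.3 kcal/mol too high.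

What else can be called the barrier of this same saddle point? With vibrations included you get a barrier of 23.9 kcal/mol in electronic energy with zero-point energy above the separated molecules at ωB97M-V/def2-TZVP//B3LYP-D3(BJ)/def2-SVP in the gas phase. The enthalpy of activation is the enthalpy of the transition state minus that of the starting point, thermal energy included. Here you find a barrier of 23.0 kcal/mol in enthalpy above the separated molecules at ωB97M-V/def2-TZVP//B3LYP-D3(BJ)/def2-SVP in the gas phase. The free energy comes out as a barrier of 37.8 kcal/mol in free energy (harmonic, 1 atm) above the separated molecules at ωB97M-V/def2-TZVP//B3LYP-D3(BJ)/def2-SVP in the gas phase. Change the standard state and you read a barrier of 35.9 kcal/mol in free energy (harmonic, 1 M) above the separated molecules at ωB97M-V/def2-TZVP//B3LYP-D3(BJ)/def2-SVP in the gas phase. Treat the low modes after Grimme and you have a barrier of 36.4 kcal/mol in free energy (low modes after Grimme, 1 M) above the separated molecules at ωB97M-V/def2-TZVP//B3LYP-D3(BJ)/def2-SVP in the gas phase.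

And from where do you count? Starting at the complex, the computed value is a barrier of 24.1 kcal/mol in electronic energy above the complex of the two partners at ωB97M-V/def2-TZVP//B3LYP-D3(BJ)/def2-SVP in the gas phase.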